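The diene `C/[CH:9]=[CH:8]/[CH:7]=[CH:4]/C#N` carries a cyano group on C4 and a methyl group on C9; the diene `C/[CH:9]=[CH:8]/[CH:7]=[CH:4]/OC` carries a methoxy group on C4 and a methyl group on C9. Each adds across the carbon-oxygen double bond of `C[CH:5]=[O:2]`. Two bonds form, C4-C5 and C9-O2. C4-C7 drops to a single bond, C8-C9 drops to a single bond, C7-C8 rises to a double bond and C5-O2 drops to a single bond. The reacting atoms form a ring of six atoms at an endo transition state. The one change between the two reactions stands directly on a reacting atom: C4 gains a bond to C5.

What does the group on C4 do to the barrier? The forecaster reasoned that acetaldehyde would be an electron-poor partner and that electron flow from the diene into C5 would govern the step. It reasoned that a methoxy group on C4 would donate into the diene and, mistakenly, that this would build up density at the very carbon that would attack C5; such a donor in fact builds up density at C7 and the far end, C9, rather than at C4. It thought that a cyano group on C4 would pull density out of the diene and leave the pair with no good donor. The forecaster expected the methoxy member to have the lower barrier by a clear gap, and it guessed a size for that gap. What follows is electronic energy at ωB97M-V/def2-TZVP on geometries from B3LYP-D3(BJ)/def2-SVP in the gas phase wherever nothing else is named, with each barrier counted from the separated molecules. The blind forecast that the methoxy member would have the lower barrier does not hold: the barrier in electronic energy above the separated molecules at ωB97M-V/def2-TZVP//B3LYP-D3(BJ)/def2-SVP in the gas phase for the cyano member, 23.0 kcal/mol, is lower than that for the methoxy member, 26.7 kcal/mol. As to the size of the difference, the blind forecast of 6.0 kcal/mol for the gap by which the methoxy member would lie below the other, both barriers taken in electronic energy above the separated molecules at ωB97M-V/def2-TZVP//B3LYP-D3(BJ)/def2-SVP in the gas phase, came out 9.7 kcal/mol too large. Read from one member to the other, the barrier in electronic energy above the separated molecules at ωB97M-V/def2-TZVP//B3LYP-D3(BJ)/def2-SVP in the gas phase of the cyano member lies 3.7 kcal/mol below that of the methoxy member.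

How far has C4-C5 come at the transition state, and how far C9-O2? By bond order is meant the Wiberg bond order in the IAO basis, at B3LYP-D3(BJ)/def2-SVP. For these two bonds and their mean, the two members are about the same in the mean share of their change in bond order that the two forming bonds have made, the share of its change in bond order that C4-C5 has made and the share of its change in bond order that C9-O2 has made, all at the transition state. As for the place of the saddle point on the path, the transition state is central in both members.

How evenly do the two bonds change? The synchronicity at the transition state of the cyano member, 0.97, is larger than that at the transition state of the methoxy member, 0.90.

Where does the step end? The products are `C[C@@H]1C=C[C@H](C#N)[C@H](C)O1` and `CO[C@H]1C=C[C@@H](C)O[C@H]1C`, and the reaction energy in electronic energy between the separate, relaxed molecules of the two sides at ωB97M-V/def2-TZVP//B3LYP-D3(BJ)/def2-SVP in the gas phase for the cyano member, -24.6 kcal/mol, is lower than that for the methoxy member, -22.2 kcal/mol.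

What of the barriers with the method that made the geometries? The barrier in electronic energy above the separated molecules at B3LYP-D3(BJ)/def2-SVP in the gas phase for the methoxy member, 21.7 kcal/mol, is higher than that for the cyano member, 18.9 kcal/mol.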